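Which ring of atoms carries the bond changes in `CC(=O)O/[CH:5]=[CH:1]/[CH:6]=[CH2:2].O=C1NC(=O)[CH:9]=[CH:8]1>>CC(=O)O[C@H:5]1[CH:1]=[CH:6][CH2:2][C@@H:8]2C(=O)NC(=O)[C@H:9]12`? At the saddle point the reacting atoms C5, C1, C6, C2, C8 and C9 form a ring of six atoms, and its shape is exo. The step drawn here, read from left to right, is a Diels-Alder reaction.

What has to be known before any energy is worth asking for? Which atoms do the work, to begin with, and the structures tell that. The diene `[CH2:2]=[CH:6]/[CH:1]=[CH:5]/OC(C)=O` has two ends: C2, a methylene end, and C5, which carries the acetoxy group. The dienophile `O=C1[CH:8]=[CH:9]C(=O)N1` brings C8 and C9, two carbons of its five-membered ring. C2-C8 forms, and C5-C9 forms. C1-C6 rises to a double bond. C2-C6, C1-C5 and C8-C9 each drop to a single bond.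

That settles what happens to the drawn bonds, and it gives no energy. How high is the barrier? How much energy separates the two sides? And a sceptic adds a third question: how far does each number depend on the level that produced it?

The saddle point and the minima on both sides were optimised at B3LYP-D3(BJ)/def2-SVP, and each further level below is a single point on those geometries. The level is B3LYP-D3(BJ)/def2-SVP in the gas phase, the energies are given in electronic energy and a barrier is counted from the separated molecules, unless something else is named. What does the level of the geometry itself give? The saddle point stands at a 5.2 kcal/mol barrier in electronic energy above the separated molecules at B3LYP-D3(BJ)/def2-SVP in the gas phase. For the step as a whole there is a reaction energy that comes to -46.3 kcal/mol in electronic energy between the separate, relaxed molecules of the two sides at B3LYP-D3(BJ)/def2-SVP in the gas phase.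

Now the test begins. What happens when the basis set alone is exchanged? On those geometries the exchange brings a 5.2 kcal/mol barrier in electronic energy above the separated molecules at B3LYP-D3(BJ)/6-31G(d)//B3LYP-D3(BJ)/def2-SVP in the gas phase. Beside it stands a reaction energy that comes to -45.6 kcal/mol in electronic energy between the separate, relaxed molecules of the two sides at B3LYP-D3(BJ)/6-31G(d)//B3LYP-D3(BJ)/def2-SVP in the gas phase. In electronic energy in the gas phase, the change from B3LYP-D3(BJ)/def2-SVP to B3LYP-D3(BJ)/6-31G(d)//B3LYP-D3(BJ)/def2-SVP moves the barrier, counted from the separated molecules, by 0.0 kcal/mol: the two values count as about the same.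

What if the basis set of the geometry stays and the functional is exchanged? On the same geometries the exchange brings a 3.9 kcal/mol barrier in electronic energy above the separated molecules at PBE0-D3(BJ)/def2-SVP//B3LYP-D3(BJ)/def2-SVP in the gas phase. Beside it stands a reaction energy that comes to -55.8 kcal/mol in electronic energy between the separate, relaxed molecules of the two sides at PBE0-D3(BJ)/def2-SVP//B3LYP-D3(BJ)/def2-SVP in the gas phase. In electronic energy in the gas phase, the change from B3LYP-D3(BJ)/def2-SVP to PBE0-D3(BJ)/def2-SVP//B3LYP-D3(BJ)/def2-SVP lowers the barrier, counted from the separated molecules, by 1.3 kcal/mol.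

One level remains, and it exchanges functional and basis set at once. What does the saddle point come to there? The answer is a 9.7 kcal/mol barrier in electronic energy above the separated molecules at M06-2X/6-311+G(d,p)//B3LYP-D3(BJ)/def2-SVP in the gas phase. For the two sides there is a reaction energy that comes to -47.4 kcal/mol in electronic energy between the separate, relaxed molecules of the two sides at M06-2X/6-311+G(d,p)//B3LYP-D3(BJ)/def2-SVP in the gas phase. In electronic energy in the gas phase, the change from B3LYP-D3(BJ)/def2-SVP to M06-2X/6-311+G(d,p)//B3LYP-D3(BJ)/def2-SVP raises the barrier, counted from the separated molecules, by 4.5 kcal/mol.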